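Here is the step: `[RhH2+:1]<-1(<-[OH:6]C)(<-[P:7](C)(C)C)(<-[P:4](C)(C)C)<-[CH:5](CN([C@@H](Cn2c3ccccc3[n:8]c2S)C)C)=[CH2:3]1>>[RhH+:1](<-[P:4](C)(C)C)([C@H:5]([CH3:3])CN(C)[C@H](C)Cn1c([n:8]c2ccccc21)S)(<-[P:7](C)(C)C)<-[OH:6]C`

The step is a hydride shift from a cationic rhodium dihydride to the end carbon of a bound alkene. An arrow shows a ligand atom that lends electrons to the metal, and neighbouring carbons with arrows are held side-on as one unit. Begin at the thiol on the benzimidazole, on the carbon between the ring nitrogens, with N8 the ring nitrogen that carries no substituent. From the other ring nitrogen a methylene runs to a stereocentre bearing a methyl, then to a tertiary amine with its own methyl, then through a second methylene to alkene carbon C5. Its partner C3 is the end carbon, and the pair sits side-on on Rh1, which also carries H1 and a second hydride. The ligands on Rh1 at the start include two trimethylphosphine ligands and methanol, with H6 on the methanol oxygen. Both geometries and energies come from OrbMol v2, which is a neural network potential. The complex holds a single positive charge, and the counterion was left out. One arrangement of the ligands was computed. The alkene starts lined up with the bond from Rh1 to H1, so no turn is in the barrier.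

The forecast came first, made from the drawing, the type of step and a note on the start, with no number in hand. The forecaster reasoned that the electron-poor cationic metal held the alkene mainly by donation into the metal, and that H1 had only to slide toward C3 while C5 tightened onto the metal, which pointed to a low barrier. Against that, the forecaster weighed the metal ending up on the internal carbon C5, a secondary alkyl whose aminomethyl arm pressed against the trimethylphosphine ligands, and raised the estimate a little. Trading a metal-hydride bond and an alkene hold for a carbon-hydrogen bond and a metal-alkyl bond looked downhill to the forecaster. The unsaturated product and its strained alkyl, with only partial relief from an agostic contact or from methanol, kept that gain mild in the forecaster's view. The forecaster pictured the saddle point as early to central, with H1 still clearly on the metal as it bridged toward C3.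

Now the calculation. C3-H1 forms while Rh1-H1 and Rh1-C3 turn into an agostic contact. OrbMol v2 aims to copy ωB97M-V/def2-TZVPD; a small network taught at this level on similar steps corrected the electronic energies. The electronic energies hold no zero-point energy, while a hydrogen moves in this step. Counting starts at the first minimum, with gas-phase electronic energy. The computation finds a 2.6 kcal/mol barrier. One starting conformer lies behind the barrier. The forecast of 8.0 kcal/mol for the barrier was 5.4 kcal/mol too high. The step ends 2.7 kcal/mol below its start, and the same surface gives 5.3 kcal/mol for the reverse step. In one direction, forward or back, the barrier lies near the method's error. The forecast of -6.0 kcal/mol for end minus start was 3.3 kcal/mol too low.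

On to the geometry. At the saddle point Rh1-H1 stands at 1.61 Å; it is 1.57 Å at the start and 1.83 Å at the end. The guess for Rh1-H1 at the saddle, 1.70 Å, turned out 0.09 Å too long. The saddle-point length of C3-H1 is left out, as the method fixes it less well. At the end C3-H1 comes to 1.19 Å. At the start Rh1-C3 is 2.27 Å, at the transition state 2.25 Å, at the end 2.31 Å. At the saddle point C5-C3 stands at 1.42 Å; it is 1.37 Å at the start and 1.49 Å at the end. At the saddle point Rh1-C5 is 2.17 Å, at the end 2.07 Å. Rh1-P7 is 2.39 Å at the start, 2.34 Å at the saddle point and 2.25 Å at the end. Rh1-P4 passes from 2.28 Å through 2.32 Å at the saddle to 2.38 Å. The contact H6···N8 stays at 1.9 Å throughout. At the end H1 and C3 are held by Rh1 in an agostic contact, which the drawing does not show.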